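`C[BH-:3](C)[N+:5](c1ccc(Br)cc1)=[CH2:9]>>C[B:3](C)[N:5](c1ccc(Br)cc1)[CH3:9]`

`CC(=O)OC[N+:5]([BH-:3](C)C)=[CH2:9]>>CC(=O)OC[N:5]([B:3](C)C)[CH3:9]`

As drawn, from left to right, either reaction is a hydride shift from boron to carbon in the Lewis adduct of a borane and an imine.

One group on N5 separates the 4-bromophenyl member from the acetoxymethyl member; everything else in the two drawings is the same. Each starting molecule has a boron centre, B3, bearing two methyl groups and the hydride H3. B3 is joined to N5 of an imine whose end carbon, C9, is a methylene double-bonded to N5. As drawn, B3 carries the formal minus charge and N5 the formal plus charge. In both reactions H3-C9 forms, B3-H3 breaks and C9-N5 drops to a single bond, while B3 stays attached to N5 in the drawing. In the 4-bromophenyl member, N5 is bonded directly to a benzene ring, with bromine on the ring carbon opposite that point. In the acetoxymethyl member, N5 is bonded to a methylene carbon, and that carbon bears the oxygen of an acetate ester. Either way the group sits directly on N5, the atom bonded to both B3 and C9, and none of its own bonds is drawn as changing. Each product is neutral: C9 is now a methyl group on N5, and B3 keeps its two methyl groups and N5.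

The two barriers have one kind of zero: the reactant at its lowest located minimum; gaps of 1.0 kcal/mol or less are left uncalled; the level B3LYP-D3(BJ)/def2-SVP and the gas phase hold for every barrier here; one set of geometries, from B3LYP-D3(BJ)/def2-SVP, serves both kinds of energy, and the harmonic frequencies come from there too; the free energies are for 298.15 K, each molecule taken as an ideal gas at 1 atm.

In electronic energy the calculation gives 24.9 kcal/mol for the 4-bromophenyl member and 25.4 kcal/mol for the acetoxymethyl member: the two lie 0.5 kcal/mol apart, too close to call.

The barriers in free energy are 22.9 kcal/mol for the 4-bromophenyl member and 25.6 kcal/mol for the acetoxymethyl member; between the two lies a gap of 2.7 kcal/mol, the 4-bromophenyl member being the lower.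

The change from electronic energy to free energy moves the 4-bromophenyl member's barrier by -2.0 kcal/mol and the acetoxymethyl member's by +0.2 kcal/mol; the gap, the acetoxymethyl member's barrier less the 4-bromophenyl member's, goes from +0.5 kcal/mol to +2.7 kcal/mol: a move of 2.2 kcal/mol.

With 115 pairs of 80 reactions of this class counted, a gap moves by 0.6 kcal/mol in the median where a barrier moves by 0.7 kcal/mol (sizes alone), and by 1.3 kcal/mol or less in eight pairs of ten; of the 75 pairs whose gap is called in electronic energy, the order is kept in free energy by 66, turned round by none and too close to call for 9; the count holds this pair too.

When a further pair of the class is taken up, the estimate of the gap in free energy is the gap in electronic energy, to within 1.3 kcal/mol in eight cases of ten; against a gap's 0.6 kcal/mol, a barrier's own median move is 0.7 kcal/mol: more, but not twice as much; these numbers leave aside how near the harmonic treatment comes to the truth.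

Here the gap moves by 2.2 kcal/mol and so lies beyond the 1.3 kcal/mol that eight of ten keep; in electronic energy the two are too close to call; in free energy the 4-bromophenyl member has the lower barrier.

How often such an estimate holds was counted on some computed cases of the class; for further cases it may hold less often.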